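`CC/[CH:6]=[CH:2]/[CH:3]=[CH2:7].CCOC(=O)[C:4]#[CH:8]`

When people quote the barrier of this step, which number do they actually mean?

Let us begin with the drawing, because that is where any answer starts. On the diene an ethyl group sits on C6, and C7 is a methylene end. On the alkyne the ester group sits on C4, and C8 carries a hydrogen. Drawn out with its labels, the step is `CC/[CH:6]=[CH:2]/[CH:3]=[CH2:7].CCOC(=O)[C:4]#[CH:8]>>CCOC(=O)[C:4]1=[CH:8][C@@H:6](CC)[CH:2]=[CH:3][CH2:7]1`. Reading the two sides, C7-C4 and C6-C8 are the new bonds, and they close a six-membered ring. C3-C2 rises to a double bond. C7-C3 drops to a single bond, C2-C6 drops to a single bond, and C4-C8 drops from a triple to a double bond.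

The step drawn here, read from left to right, is a Diels-Alder reaction with an alkyne as the dienophile.

Turning an acyl group about its bond to the alkyne carbon can give more than one saddle point, and only one of them is given here, so its barrier is not shown to be the lowest; in a check of twelve reactions of ester and ketone alkynes (b3lyp-d3bj with def2-svp, three starts each, one group turned) two or three were found, the next about as high as the lowest on ten.

Before any number, think about what one would expect from these structures. The forecaster reasoned that an alkyne would react more sluggishly than the corresponding alkene. It reasoned that the linear alkyne must bend and that conjugation with the ester would be lost on the way up. The forecaster thought that the ester would activate the alkyne, and that the alkyl group on the diene would raise its reactivity. The forecaster assumed a further cost for turning the diene until its two ends face the alkyne. For the energy of the whole reaction, the forecaster reasoned that trading pi bonds for new sigma bonds would be exothermic. It also thought that an alkyne should release more than an alkene, since the remaining double bond would stay conjugated with the ester.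

Now we need a common reference for the numbers: unless something else is named, barriers are counted from the separated molecules and given in electronic energy, in the gas phase, at ωB97M-V/def2-TZVP//B3LYP-D3(BJ)/def2-SVP. For this saddle point the calculation gives a barrier of 18.3 kcal/mol at ωB97M-V/def2-TZVP//B3LYP-D3(BJ)/def2-SVP in the gas phase, in electronic energy, above the separated molecules. The blind forecast of 22.0 kcal/mol for the barrier in electronic energy above the separated molecules at ωB97M-V/def2-TZVP//B3LYP-D3(BJ)/def2-SVP in the gas phase was 3.7 kcal/mol too high.

Every value from here on belongs to that same saddle point, and only the accounting changes. Including zero-point energy gives a barrier of 19.4 kcal/mol at ωB97M-V/def2-TZVP//B3LYP-D3(BJ)/def2-SVP in the gas phase, in electronic energy with zero-point energy, above the separated molecules. Enthalpy gives a barrier of 18.9 kcal/mol at ωB97M-V/def2-TZVP//B3LYP-D3(BJ)/def2-SVP in the gas phase, in enthalpy, above the separated molecules. The next kind of energy is free energy, which comes to a barrier of 31.9 kcal/mol at ωB97M-V/def2-TZVP//B3LYP-D3(BJ)/def2-SVP in the gas phase, in free energy (harmonic, 1 atm), above the separated molecules. Treating the low modes after Grimme gives a barrier of 33.0 kcal/mol at ωB97M-V/def2-TZVP//B3LYP-D3(BJ)/def2-SVP in the gas phase, in free energy (low modes after Grimme, 1 atm), above the separated molecules.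

One more choice remains. For the free energy of dissolved molecules, the standard state is the agreed concentration to which every species is referred, in place of an agreed gas pressure. With that reference, the harmonic treatment gives a barrier of 30.0 kcal/mol at ωB97M-V/def2-TZVP//B3LYP-D3(BJ)/def2-SVP in the gas phase, in free energy (harmonic, 1 M), above the separated molecules. The Grimme treatment gives a barrier of 31.2 kcal/mol at ωB97M-V/def2-TZVP//B3LYP-D3(BJ)/def2-SVP in the gas phase, in free energy (low modes after Grimme, 1 M), above the separated molecules.

Finally, let us look at where the step leads. The step has a -69.0 kcal/mol reaction energy at ωB97M-V/def2-TZVP//B3LYP-D3(BJ)/def2-SVP in the gas phase, in electronic energy, between the minima at the two ends of the path. The geometry method alone shows a -69.9 kcal/mol reaction energy at B3LYP-D3(BJ)/def2-SVP in the gas phase, in electronic energy, between the minima at the two ends of the path. The calculation also yields a -69.8 kcal/mol reaction energy at ωB97M-V/def2-TZVP//B3LYP-D3(BJ)/def2-SVP in the gas phase, in electronic energy, between the separate, relaxed molecules of the two sides. The blind forecast of -45.0 kcal/mol for the reaction energy in electronic energy between the separate, relaxed molecules of the two sides at ωB97M-V/def2-TZVP//B3LYP-D3(BJ)/def2-SVP in the gas phase was 24.8 kcal/mol too high.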